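In `C/[N:3]=[N+:8](\C)[N-:1]C(=O)C(F)(F)F.CC[C:6]#[CH:2]>>CC[C:6]1=[CH:2][N:3](C)[N:8](C)[N:1]1C(=O)C(F)(F)F`, methyl groups sit on N3 and N8, a trifluoroacetyl group sits on N1, an ethyl group sits on C6, and a single hydrogen sits on C2. The step drawn here, read from left to right, is a 1,3-dipolar cycloaddition of an azimine to an alkyne. The azimine is an open chain of three nitrogen atoms, with N8 at its centre. N3 is doubly bonded to N8, which carries the formal positive charge, and N8 is singly bonded to N1, which carries the formal negative charge. The trifluoroacetyl group joins N1 to a carbonyl carbon, and that carbon bears the trifluoromethyl group. The alkyne is terminal: C2 is its hydrogen-bearing end, and C6 is its internal carbon, attached to the methylene end of the ethyl group. C2-C6 is the triple bond. Two bonds form. N3-C2 joins the methyl-bearing end of the nitrogen chain to the hydrogen-bearing alkyne carbon, and N1-C6 joins the acylated end of the chain to the ethyl-bearing alkyne carbon. N3-N8 drops to a single bond, and C2-C6 drops from a triple to a double bond. N8-N1 is drawn as a single bond on both sides of the arrow. The product holds a new five-membered ring of three nitrogen and two carbon atoms and carries no formal charges. In this ring, N3 bears its methyl group and is bonded to C2, N1 bears the trifluoroacetyl group and is bonded to C6, C2 bears its hydrogen, and C6 bears the ethyl group. Geometries from B3LYP-D3(BJ)/def2-SVP; on them electronic energies in the gas phase, barriers from the separated molecules. This step's barrier is 14.0 kcal/mol at B3LYP/def2-SVP and 5.4 kcal/mol at B3LYP-D3(BJ)/def2-SVP: it moves by -8.6 kcal/mol. In its class, 255 steps computed alike, the same change comes to -8.8 kcal/mol in the median and to between -10.2 kcal/mol and -7.4 kcal/mol in eight of ten: this step lies inside that span. Add the class's median to a barrier at B3LYP/def2-SVP: in eight of ten or more of these steps the sum lay within 1.4 kcal/mol of the barrier at B3LYP-D3(BJ)/def2-SVP; on a next step of the class allow for as much. For this step too the sum came within the allowance: 5.2 kcal/mol, 0.2 kcal/mol from its barrier at B3LYP-D3(BJ)/def2-SVP.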